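In the reaction `C[C:3]#[N+:6][C-:8](c1ccccc1F)[CH:9]=[CH2:1]>>C[C:3]1=[N:6][C:8](c2ccccc2F)=[CH:9][CH2:1]1`, the left side has a methyl group on C3, and this is the one substituent that C3 carries besides its bond to N6. N6 bears no group of its own: it stands between C3 and C8 and has a formal positive charge. C8 has the formal negative charge and carries two groups. One is a phenyl ring with a fluorine atom on the ring carbon next to the point of attachment. The other is a vinyl group made of C9 and C1, where C9 bears one hydrogen and C1 bears two.

The step drawn here, read from left to right, is a 1,5-electrocyclisation of a C-vinyl nitrile ylide.

Which two atoms meet? The open chain runs C3, N6, C8, C9, C1, and its two ends are the nitrile carbon C3 and the methylene end C1. The bond C3-C1 forms, and it is the one new bond of the step. The product `C[C:3]1=[N:6][C:8](c2ccccc2F)=[CH:9][CH2:1]1` therefore holds a ring of five atoms: the four carbons C3, C8, C9 and C1, and the nitrogen N6.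

What becomes of the multiple bonds? C3-N6, drawn triple on the left, drops to a double bond. C9-C1 drops to a single bond. C8-C9 rises to a double bond. C8-N6 is drawn single on both sides.

Does anything leave or move to another atom? Nothing does, as drawn. One molecule stands on each side of the arrow, and each carbon of the chain keeps its hydrogens: none on C3, none on C8, one on C9, two on C1. The formal charges on N6 and C8 are gone on the right, where the drawn ring is neutral.

Where do the groups stand in the ring? The methyl group stays on C3, which now has its double bond to N6 and its single bond to C1. The fluorinated phenyl ring stays on C8, which now has its double bond to C9. C1 has become a ring methylene between C3 and C9.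

Energies are electronic, at B3LYP-D3(BJ)/def2-SVP in the gas phase, counted from the minimum at the reactant end of the path; how far a bond has come means the share made of its change in Wiberg bond order between the path's two ends. The barrier comes to 10.5 kcal/mol, the reaction energy to -45.0 kcal/mol. The saddle point has C3-C1 at 2.43 Å (bond order 0.30). There the forming bond has come 24% of its way; in its class, 66 steps computed alike, the median is 25% and eight of ten lie between 24% and 25%: this step lies at the lower edge of that span, within a point of its end. Of these steps the half with a reaction energy of -42.9 kcal/mol or under has its saddle points at a median of 24%, the other half at 25%: within a point of each other: in this class the two halves do not part; this step is of the more downhill half. Three classes, computed alike and ordered by their median reaction energies, each with that median and, behind it, the median of how far the bonds have come at its saddle points: this step's own class, 66 steps: -42.9 kcal/mol, 25%; 151 steps of the kind a transfer of two hydrogens from an amine borane to a carbonyl group: -16.4 kcal/mol, 38%; 136 steps of the kind a 1,3-shift of a silyl group from carbon to oxygen: -7.9 kcal/mol, 54%. On a next step of this step's class allow for one point to either side of the class's median: eight of ten or more of its steps lie within that. With the geometries unchanged, a better level, ωB97M-V/def2-TZVP, gives this step a reaction energy of -53.9 kcal/mol. At ωB97M-V/def2-TZVP the median reaction energy for this step's class would be about -51 kcal/mol in place of -42.9 kcal/mol.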